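Bonds to make and break in `FC(F)(F)[C:5]([CH:10]=[C:2]=[O:8])=[O:4].C[C:9]#[CH:3]>>C[c:9]1[o:4][c:5](C(F)(F)F)[cH:10][c:2](=[O:8])[cH:3]1`: O4-C9 and C2-C3 form, and no bond breaks outright. The step drawn here, read from left to right, is a [4+2] cycloaddition of an alpha-oxoketene with an alkyne to a 4H-pyran-4-one. The ketene partner is `FC(F)(F)[C:5]([CH:10]=[C:2]=[O:8])=[O:4]`: O8 is double-bonded to C2, C2 is double-bonded to C10, and C10 carries one hydrogen and is joined to the ketone carbon C5. C5 holds the carbonyl oxygen O4 and a trifluoromethyl group. The alkyne is propyne, `C[C:9]#[CH:3]`: C3 is the terminal carbon with its one hydrogen, and C9 carries the methyl group. Note the pairing: O4 bonds to the methyl-bearing C9, and C2 bonds to the hydrogen-bearing C3. The new six-membered ring of `C[c:9]1[o:4][c:5](C(F)(F)F)[cH:10][c:2](=[O:8])[cH:3]1` runs O4, C5, C10, C2, C3, C9. Reading the product with O8 as the carbonyl oxygen on C2, O4-C5 drops to a single bond, C5-C10 rises to a double bond, and C10-C2 drops to a single bond. The C9-C3 triple bond becomes a double bond. Nothing was optimised in a solvent model: the gas-phase geometries are kept, and the energy in such a model is computed on them as they are; every barrier is taken from the separated molecules; every barrier here is an electronic energy at B3LYP-D3(BJ)/def2-SVP. For this step the calculation gives a barrier of 9.8 kcal/mol in the gas phase and of 11.7 kcal/mol in a conductor-like polarizable continuum model of acetonitrile; the shift with the change of medium is +1.9 kcal/mol. With 277 steps of this class counted, the median of the shifts is +2.6 kcal/mol, and +1.4 kcal/mol to +3.3 kcal/mol is the span of eight in ten; this step is one of the counted; it lies within that span. Turning to a further step of this class, to get the barrier in the conductor-like model of acetonitrile, add 2.6 kcal/mol to the one in the gas phase, the margin being 1.2 kcal/mol, the farthest that the span runs from its median; that margin is on the change of medium alone. Taking this step as the case, 9.8 kcal/mol plus 2.6 kcal/mol is 12.4 kcal/mol, and the calculation in the conductor-like model of acetonitrile has 11.7 kcal/mol, and that leaves 0.7 kcal/mol, inside the margin; had nothing been added, 1.9 kcal/mol would lie between the two. B3LYP-D3(BJ)/def2-SVP puts this step's gas-phase barrier too low: on the same geometries ωB97M-V/def2-TZVP gives 17.4 kcal/mol.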